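`O=C(C(F)(F)F)/[CH:1]=[S+:5]/[O-:7].C[C:8](C)=[CH:2]CC#N`

The ring in which the bonds change has five atoms at the saddle point, C1, S5, O7, C8 and C2, and a sceptic first asks to see them drawn: `O=C(C(F)(F)F)/[CH:1]=[S+:5]/[O-:7].C[C:8](C)=[CH:2]CC#N>>C[C:8]1(C)[O:7][S:5][C@H:1](C(=O)C(F)(F)F)[C@H:2]1CC#N`.

What does the drawing settle? In the sulfine `O=C(/[CH:1]=[S+:5]/[O-:7])C(F)(F)F`, C1 carries a hydrogen and a carbonyl group that bears the trifluoromethyl group. C1 is doubly bonded to S5, which carries a formal positive charge and is joined to O7 with its formal negative charge. In the alkene `C[C:8](C)=[CH:2]CC#N`, C8 bears two methyl groups, and C2 bears a hydrogen and the cyanomethyl group. Two bonds form: C1-C2 and O7-C8. C2-C8 drops to a single bond, and C1-S5 drops to a single bond. In the product `C[C:8]1(C)[O:7][S:5][C@H:1](C(=O)C(F)(F)F)[C@H:2]1CC#N`, a five-membered ring contains C1, S5, O7, C8 and C2. The step drawn here, read from left to right, is a 1,3-dipolar cycloaddition of a sulfine (a thiocarbonyl oxide) to an alkene. This sulfine has two forms, and this step starts from the one with the larger group on carbon across from the oxygen; its barrier and reaction energy count from that form alone.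

The drawing leaves the energies open. How high is the barrier to this step? And how far does that number differ from level to level? Any answer needs a stated geometry. The saddle point and the minima on both sides were optimised at B3LYP-D3(BJ)/def2-SVP, and B3LYP/def2-SVP and M06-2X/6-31G(d) enter as single points on those geometries. This saddle point is exo, with the carbonyl group on C1 s-trans to the reacting C1-S5 double bond. The setting, unless another is named: electronic energy, B3LYP-D3(BJ)/def2-SVP, the gas phase, with a barrier measured from the separated molecules.

What does leaving the geometry's own level do to the barrier? Start with the level that carries the same basis set. With B3LYP-D3(BJ)/def2-SVP as the reference, B3LYP/def2-SVP//B3LYP-D3(BJ)/def2-SVP gives a barrier, counted from the separated molecules, that is 12.3 kcal/mol higher, in electronic energy in the gas phase. Next stands the remaining level, with another functional and another basis set. With B3LYP-D3(BJ)/def2-SVP as the reference, M06-2X/6-31G(d)//B3LYP-D3(BJ)/def2-SVP gives a barrier, counted from the separated molecules, that is 4.8 kcal/mol higher, in electronic energy in the gas phase.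

A shift still leaves open the height itself. How high is the barrier at each level? In the calculation, the barrier in electronic energy above the separated molecules in the gas phase, always with the saddle point and the minima on both sides as optimised at B3LYP-D3(BJ)/def2-SVP, comes to 3.7 kcal/mol at B3LYP-D3(BJ)/def2-SVP, 16.0 kcal/mol at B3LYP/def2-SVP and 8.5 kcal/mol at M06-2X/6-31G(d).

One end of the path remains to be asked about: what separates the two starting molecules from the closed ring? The step as drawn comes out with a reaction energy of -47.6 kcal/mol at B3LYP-D3(BJ)/def2-SVP in the gas phase, in electronic energy, between the separate, relaxed molecules of the two sides. Next comes a reaction energy of -36.0 kcal/mol at B3LYP/def2-SVP//B3LYP-D3(BJ)/def2-SVP in the gas phase, in electronic energy, between the separate, relaxed molecules of the two sides. The remaining level brings a reaction energy of -55.7 kcal/mol at M06-2X/6-31G(d)//B3LYP-D3(BJ)/def2-SVP in the gas phase, in electronic energy, between the separate, relaxed molecules of the two sides. Outside that comparison, for steps of this kind the more reliable ωB97M-V/def2-TZVP puts the reaction energy about 17 kcal/mol higher than M06-2X/6-31G(d) does, which would make it about -39 kcal/mol for this step. ωB97M-V/def2-TZVP also gives this step a barrier of 16.2 kcal/mol.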